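`O=[C:5]=[C:2](F)F.FC(F)(F)[C:9]#[CH:7]`

Two fluorine atoms sit on C2 of `O=[C:5]=[C:2](F)F`, next to C5, which bears the oxygen; a trifluoromethyl group sits on C9 of `FC(F)(F)[C:9]#[CH:7]`, and the other alkyne carbon, C7, bears one hydrogen. The reaction as drawn is `O=[C:5]=[C:2](F)F.FC(F)(F)[C:9]#[CH:7]>>O=[C:5]1[C:2](F)(F)[C:9](C(F)(F)F)=[CH:7]1`. As drawn, from left to right, this step is a [2+2] cycloaddition of a ketene with an alkyne to a cyclobutenone. In the ketene, C5 is doubly bonded both to C2 and to oxygen, and in the alkyne a triple bond joins C7 and C9. Two bonds form between the molecules, C2-C9 and C5-C7. The carbon with the two fluorine atoms is joined to the carbon with the trifluoromethyl group, and the carbon with the oxygen is joined to the carbon with the hydrogen. C2-C5 drops to a single bond, and C7-C9, drawn triple in the alkyne, is drawn double in the product. The new four-membered ring of `O=[C:5]1[CH:7]=[C:9](C(F)(F)F)[C:2]1(F)F` consists of C5, C2, C9 and C7: C5 is now a ring carbonyl carbon, C2 is a saturated ring carbon, and C7 and C9 are the two carbons of the ring double bond.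

Barriers from the separated molecules, in electronic energy, in the gas phase, on geometries optimised at B3LYP-D3(BJ)/def2-SVP. -4.5 kcal/mol: by so much this step's barrier moves from B3LYP/def2-SVP, 12.8 kcal/mol, to B3LYP-D3(BJ)/def2-SVP, 8.3 kcal/mol. For that change the class's median is -5.9 kcal/mol over 73 steps computed alike; eight of ten lie between -7.9 kcal/mol and -4.5 kcal/mol; this step lies at the upper edge of that span. Take the barrier at B3LYP/def2-SVP of a next step computed alike and add the median of its class; the barrier at B3LYP-D3(BJ)/def2-SVP should lie within 2.0 kcal/mol of that: it held in eight of ten or more of these steps. This step's own barriers, 12.8 kcal/mol at B3LYP/def2-SVP and 8.3 kcal/mol at B3LYP-D3(BJ)/def2-SVP, differ by 4.5 kcal/mol; adding the median gives 6.9 kcal/mol and leaves 1.4 kcal/mol: within the allowance. This step is itself among the 73 steps counted.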